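Let us put on the board what the forecaster could see, and what not. It had the two drawn structures, the list of bonds that change, the level and the medium. It had no number from the calculation.

The reactant is `C=[C:9]([C:7](N)=O)/[C:2](C)=[CH:8]/O` and the product is `C=[C:9]=[C:2](C)[CH:8](O)[C:7](N)=O`. In the reactant the amide carbon C7 is bonded to C9, and C9 carries a terminal methylene group. C2 bears the methyl group, and C8 bears the hydroxyl group. Between the two drawings C7-C8 forms and C7-C9 breaks. C9-C2 rises to a double bond, and C2-C8 drops to a single bond. In the product C9 is the middle carbon of an allene, and C8 is a saturated carbon that carries the hydroxyl group and the amide group. The four atoms C7, C9, C2 and C8 form the ring of the transition state.

Now the reasoning from the structures alone. The forecaster reasoned that the migrating carbon would have to be partly bonded to both termini at once, across a four-membered ring. It thought that such a shift should be intrinsically hard. The forecaster argued that the carbonyl group could take up electron density from C8 while releasing C9, and it reasoned that the amide nitrogen would weaken this help. From these points a high barrier was expected. On the energy of the two sides, the forecaster judged that the reactant would be stabilised by its conjugation, and it thought that the product would give this up. The product was therefore expected to lie above the reactant. The forecaster inferred that the transition state should then be late. The forming bond was expected to be rather short there, and the breaking bond was expected to be noticeably stretched and the longer of the two.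

We turn to the calculation, geometry first. At the saddle point we find lengths of 1.82 Å for C7-C8 and 1.79 Å for C7-C9 at the transition state. For what follows, the charges are IAO charges and the bond orders are of Wiberg's kind, in the IAO basis, at B3LYP-D3(BJ)/def2-SVP on the data set's geometries. The calculation gives C7-C8 with a bond order of 0.52 at the transition state and C7-C9 with a bond order of 0.57. The other two ring bonds appear as C9-C2 with a bond order of 1.20 and C2-C8 with a bond order of 1.15. On how far each has come: C7-C8 stands at 57% of its change in bond order, and C7-C9 stands at 40% of its change in bond order. As an average, the two forming and breaking bonds have made 48% of their change in bond order on average.

Next we ask how high the saddle point stands. A word on conventions: energies are given in electronic energy at B3LYP-D3/TZVP in the gas phase, unless something else is named, and a barrier is counted from the reactant as the data set optimised it on its own. The RGD1 data set gives the energies, at B3LYP-D3/TZVP; ours, on the set's geometries, are the bond orders and charges, at B3LYP-D3(BJ)/def2-SVP; the set assigned the saddle point to this reaction with a trained classifier, and it reports no path followed from it at a DFT level. The calculation gives a barrier in electronic energy at B3LYP-D3/TZVP in the gas phase (above the reactant as the data set optimised it on its own) that comes to 91.6 kcal/mol. Between the two sides it gives a 12.2 kcal/mol reaction energy in electronic energy at B3LYP-D3/TZVP in the gas phase (between the molecules of the two sides, each as the data set optimised it on its own). For the way back it gives a 79.5 kcal/mol reverse barrier in electronic energy at B3LYP-D3/TZVP in the gas phase (above the product as the data set optimised it on its own).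

Now item by item. On the barrier: the blind forecast of 40.0 kcal/mol for the barrier in electronic energy at B3LYP-D3/TZVP in the gas phase (above the reactant as the data set optimised it on its own) was 51.6 kcal/mol too low. On the forming bond: the blind forecast of 2.05 Å for C7-C8 at the transition state was 0.23 Å too long. On the breaking bond: the forecast of 2.20 Å for C7-C9 was 0.41 Å too long. On the position of the saddle point: the blind forecast that the transition state would be late does not hold: the saddle point is central.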